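`CO[B:1](OC)[C@H:8]1[CH:3]=[CH:6][CH:7]=[C:9]1OC`

B1-C3 forms in this reaction: `CO[B:1](OC)[C@H:8]1[CH:3]=[CH:6][CH:7]=[C:9]1OC>>CO[B:1](OC)[C@@H:3]1[CH:8]=[C:9](OC)[CH:7]=[CH:6]1`. B1-C8 breaks in the same step. Boron carries two methoxy groups and is bonded to C8 of a five-membered carbon ring. C8 has two ring neighbours, C3 and C9, and C9 bears a methoxy group of its own. The double bonds of the ring have to shift as well. C3-C6 drops to a single bond and C7-C9 drops to a single bond, while C8-C9 rises to a double bond and C6-C7 rises to a double bond. The step drawn here, read from left to right, is a [1,5]-sigmatropic shift of a boryl group around a cyclopentadiene ring. For anyone making this compound, the drawing has one clear consequence: the boron-bearing carbon and the methoxy-bearing carbon start as neighbours, and in the product C8 stands between C3 and C9.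

What does the boron have to pay to reach C3, and how much does that figure depend on the level used? The saddle point and the minima on both sides were optimised at B3LYP-D3(BJ)/def2-SVP, and every other level is a single point on those structures. The level here is B3LYP-D3(BJ)/def2-SVP in the gas phase and the kind of energy electronic energy, save where another is named; a barrier is measured from the reactant at its lowest located minimum. The starting figure is a barrier of 14.6 kcal/mol above the reactant at its lowest located minimum, in electronic energy at B3LYP-D3(BJ)/def2-SVP in the gas phase. With a second basis set, the calculation has a barrier of 14.9 kcal/mol above the reactant at its lowest located minimum, in electronic energy at B3LYP-D3(BJ)/6-31G(d)//B3LYP-D3(BJ)/def2-SVP in the gas phase. A third basis set brings a barrier of 16.1 kcal/mol above the reactant at its lowest located minimum, in electronic energy at B3LYP-D3(BJ)/def2-TZVP//B3LYP-D3(BJ)/def2-SVP in the gas phase. Next come the levels with another functional. One of them yields a barrier of 11.4 kcal/mol above the reactant at its lowest located minimum, in electronic energy at PBE0-D3(BJ)/def2-SVP//B3LYP-D3(BJ)/def2-SVP in the gas phase. The other yields a barrier of 14.4 kcal/mol above the reactant at its lowest located minimum, in electronic energy at ωB97X-D/def2-SVP//B3LYP-D3(BJ)/def2-SVP in the gas phase.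

And how do the two ends of the step compare? The geometry's own level has a reaction energy between the reactant and the product, each at its lowest located minimum, in electronic energy at B3LYP-D3(BJ)/def2-SVP in the gas phase that comes to 1.2 kcal/mol. The second basis set brings a reaction energy between the reactant and the product, each at its lowest located minimum, in electronic energy at B3LYP-D3(BJ)/6-31G(d)//B3LYP-D3(BJ)/def2-SVP in the gas phase that comes to 0.6 kcal/mol. The third has a reaction energy between the reactant and the product, each at its lowest located minimum, in electronic energy at B3LYP-D3(BJ)/def2-TZVP//B3LYP-D3(BJ)/def2-SVP in the gas phase that comes to 0.5 kcal/mol. Among the other functionals, one level has a reaction energy between the reactant and the product, each at its lowest located minimum, in electronic energy at PBE0-D3(BJ)/def2-SVP//B3LYP-D3(BJ)/def2-SVP in the gas phase that comes to 1.0 kcal/mol. The last one has a reaction energy between the reactant and the product, each at its lowest located minimum, in electronic energy at ωB97X-D/def2-SVP//B3LYP-D3(BJ)/def2-SVP in the gas phase that comes to 1.3 kcal/mol.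

How far does each single point stand from the barrier of the geometry's own level? Taking the basis sets in turn, in electronic energy in the gas phase, the change from B3LYP-D3(BJ)/def2-SVP to B3LYP-D3(BJ)/6-31G(d)//B3LYP-D3(BJ)/def2-SVP moves the barrier, counted from the reactant at its lowest located minimum, by 0.3 kcal/mol, which counts as about the same. Then, in electronic energy in the gas phase, the change from B3LYP-D3(BJ)/def2-SVP to B3LYP-D3(BJ)/def2-TZVP//B3LYP-D3(BJ)/def2-SVP raises the barrier, counted from the reactant at its lowest located minimum, by 1.5 kcal/mol. Turning to the other functionals, in electronic energy in the gas phase, the change from B3LYP-D3(BJ)/def2-SVP to PBE0-D3(BJ)/def2-SVP//B3LYP-D3(BJ)/def2-SVP lowers the barrier, counted from the reactant at its lowest located minimum, by 3.2 kcal/mol. Finally, in electronic energy in the gas phase, the change from B3LYP-D3(BJ)/def2-SVP to ωB97X-D/def2-SVP//B3LYP-D3(BJ)/def2-SVP moves the barrier, counted from the reactant at its lowest located minimum, by 0.2 kcal/mol, which counts as about the same.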